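In `c1ccc([C:1]#[N+:6][S-:9])cc1.Clc1ccc([C:7]#[CH:4])cc1>>Clc1ccc(-[c:7]2[s:9][n:6][c:1](-c3ccccc3)[cH:4]2)cc1`, a phenyl ring stands on C1, a phenyl ring bearing chlorine opposite its point of attachment stands on C7, and C4 carries a single hydrogen. C1 is triply bonded to N6, and N6 holds S9 as its only other neighbour; the formal positive charge is drawn on N6 and the formal negative charge on S9. The species `[S-:9][N+:6]#[C:1]c1ccccc1` brings the three-atom chain C1, N6, S9, and `[CH:4]#[C:7]c1ccc(Cl)cc1` brings the two carbons of its triple bond, C7 and C4.

The step drawn here, read from left to right, is a 1,3-dipolar cycloaddition of a nitrile sulfide to an alkyne.

Two bonds form, C1-C4 and S9-C7. The drawing joins C1 to the carbon that carries hydrogen and S9 to the carbon that carries the chlorinated ring, so it fixes which end of each reactant meets which. The drawn product holds a five-membered ring of one sulfur, one nitrogen and three carbons, with the phenyl ring and the chlorinated ring as substituents on it. C1-N6 and C4-C7, both triple as drawn on the left, remain inside that ring.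

The drawing settles the connectivity and leaves the energetics open: the position of the transition state on the path, its height, and the state of the two new bonds along the way are matters for the calculation. Throughout, energies are given in electronic energy at B3LYP-D3(BJ)/def2-SVP in the gas phase and a barrier is counted from the complex of the two partners, unless something else is named. Likewise, bond orders are Wiberg bond orders in the IAO basis.

Where does the transition state lie? The transition state lies at 19% of the stretch of the path in which the bonds change. How is that position to be graded? Early or late is judged here by the bond orders: on average the two forming bonds have come 18% of their way at the transition state (early under 40%, late over 60%), which makes it early; the place on the way, in per cent of the stretch, is a second measure.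

How high does the transition state stand? The climb comes out as a 15.5 kcal/mol barrier at B3LYP-D3(BJ)/def2-SVP in the gas phase, in electronic energy, above the complex of the two partners. Beside it stands an 18.3 kcal/mol barrier at ωB97M-V/def2-TZVP//B3LYP-D3(BJ)/def2-SVP in the gas phase, in electronic energy, above the complex of the two partners. The path runs in one stage.

Beyond the saddle point, two pairs of atoms deserve attention: C1 with C4, and S9 with C7. At 48% of the stretch of the path in which the bonds change, the electronic energy at B3LYP-D3(BJ)/def2-SVP in the gas phase is 3.7 kcal/mol below the complex of the two partners, with C1-C4 at 1.71 Å (bond order 0.86), S9-C7 at 2.66 Å (0.52). The same pairs, C1 with C4 and S9 with C7, are read again at the close of the stretch. At 100% of that stretch the energy is -58.0 kcal/mol, with C1-C4 at 1.46 Å (bond order 1.19), S9-C7 at 1.87 Å (1.08). From the point at 100% of that stretch the energy has 13.4 kcal/mol yet to fall to the minimum at the product end of the path. The calculation gives a -71.4 kcal/mol reaction energy at B3LYP-D3(BJ)/def2-SVP in the gas phase, in electronic energy, between the minima at the two ends of the path. On the same geometries the more reliable ωB97M-V/def2-TZVP gives this step a reaction energy of -79.3 kcal/mol.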